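Bonds to make and break in `CO[B:1](OC)[CH2:6][CH:3]=[CH2:4].[CH2:5]=[O:2]>>CO[B:1](OC)[O:2][CH2:5][CH2:4][CH:3]=[CH2:6]`: C4-C5 forms, B1-O2 forms, C6-B1 breaks. As drawn, from left to right, this step is an allylboration of an aldehyde. Partners first. The boron compound is dimethyl allylboronate, `[CH2:4]=[CH:3][CH2:6][B:1](OC)OC`: B1 carries two methoxy groups and the methylene carbon C6, and C6 is bonded to C3, which is double-bonded to the terminal methylene carbon C4. The other partner is formaldehyde, `[CH2:5]=[O:2]`, with C5 double-bonded to O2 and two hydrogens on C5. C4-C3 drops to a single bond, C3-C6 rises to a double bond, and O2-C5 drops to a single bond. In the product `[CH2:6]=[CH:3][CH2:4][CH2:5][O:2][B:1](OC)OC`, B1 carries three oxygens, and the chain from O2 runs through C5, C4 and C3 to the terminal methylene carbon C6. At the saddle point the reacting atoms form a ring of six atoms, lying roughly as in the boat form of cyclohexane. All barriers rest on electronic energies from B3LYP-D3(BJ)/def2-SVP; the zero of every barrier is the separated molecules; the geometries are those optimised in the gas phase, and a solvent model enters by single-point energies on them. In the gas phase this step's barrier is 4.1 kcal/mol; in a conductor-like polarizable continuum model of toluene it is 4.4 kcal/mol: a change of +0.3 kcal/mol. With 56 steps of this class counted, eight of ten shifts lie from +0.4 kcal/mol to +1.3 kcal/mol, around a median of +0.7 kcal/mol; this step belongs to those counted and lies below that span. For a further step that belongs to this class, to get the barrier in the conductor-like model of toluene, add 0.7 kcal/mol to the one in the gas phase, the margin being 0.6 kcal/mol, the farthest that the span runs from its median; no error of a continuum model is in that margin, only the spread of the shift; with 0.6 kcal/mol of margin on 0.7 kcal/mol, eight cases of ten share the sign of the shift, while its size runs from +0.4 kcal/mol to +1.3 kcal/mol. Carried out on this step, the rule gives 4.1 kcal/mol plus 0.7 kcal/mol, that is 4.8 kcal/mol, and the calculation in the conductor-like model of toluene has 4.4 kcal/mol; the two lie 0.4 kcal/mol apart, inside the margin; the barrier in the gas phase, left as it is, lies 0.3 kcal/mol from the value computed in the conductor-like model of toluene: nearer than the rule's estimate; the margin goes by the span's longer side, so a step past the end that lies nearer the median may still be inside it.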